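`CC[C:1]#[N+:7][CH2-:4].C[C:6](C1OCCO1)=[CH2:2]`

Let us start with what the drawing gives us. In the first molecule, C1 carries an ethyl group and a triple bond to N7, N7 bears the formal plus charge, and C4 is a methylene end with the formal minus charge. In its partner, C6 holds a methyl group and a five-membered ring with two oxygens, attached through the carbon between those oxygens, and C2 is a bare methylene end doubly bonded to C6. The step as drawn is `CC[C:1]#[N+:7][CH2-:4].C[C:6](C1OCCO1)=[CH2:2]>>CC[C:1]1=[N:7][CH2:4][C@@:6](C)(C2OCCO2)[CH2:2]1`.

The step drawn here, read from left to right, is a 1,3-dipolar cycloaddition of a nitrile ylide to an alkene.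

Two bonds form, C1-C2 and C4-C6, while C1-N7 drops to a double bond and C2-C6 drops to a single bond. C1, N7, C4, C6 and C2 then make up the five-membered ring of the product, with C6 now a stereocentre.

The saddle point and the minima on both sides are optimised at B3LYP-D3(BJ)/def2-SVP in gas phase, and each other level on our board is a single point on those structures. How high is the barrier at the level of the geometry? What does each other level give on those structures? How far from the first number does each one lie, and in which direction?

Unless the sentence names something else, read every energy as electronic energy at B3LYP-D3(BJ)/def2-SVP in the gas phase and every barrier as measured from the separated molecules. The calculation gives a barrier of 2.7 kcal/mol at B3LYP-D3(BJ)/def2-SVP in the gas phase, in electronic energy, above the separated molecules. We take the other levels by name, one functional after another and one basis set after another. Our first single point carries a barrier of 5.2 kcal/mol at B3LYP-D3(BJ)/def2-TZVP//B3LYP-D3(BJ)/def2-SVP in the gas phase, in electronic energy, above the separated molecules. On the next line we write a barrier of 3.8 kcal/mol at PBE0-D3(BJ)/def2-TZVP//B3LYP-D3(BJ)/def2-SVP in the gas phase, in electronic energy, above the separated molecules. The two lines below it share a functional, each with its own basis set. One of them holds a barrier of 5.0 kcal/mol at M06-2X/6-311+G(d,p)//B3LYP-D3(BJ)/def2-SVP in the gas phase, in electronic energy, above the separated molecules. Its neighbour holds a barrier of 6.4 kcal/mol at M06-2X/def2-TZVP//B3LYP-D3(BJ)/def2-SVP in the gas phase, in electronic energy, above the separated molecules. The final line of this column has a barrier of 6.0 kcal/mol at ωB97M-V/def2-TZVP//B3LYP-D3(BJ)/def2-SVP in the gas phase, in electronic energy, above the separated molecules.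

Now the reaction energies, in the same order. We begin the column with a -73.2 kcal/mol reaction energy at B3LYP-D3(BJ)/def2-SVP in the gas phase, in electronic energy, between the separate, relaxed molecules of the two sides. Beneath it stands a -66.8 kcal/mol reaction energy at B3LYP-D3(BJ)/def2-TZVP//B3LYP-D3(BJ)/def2-SVP in the gas phase, in electronic energy, between the separate, relaxed molecules of the two sides. Then we write a -78.7 kcal/mol reaction energy at PBE0-D3(BJ)/def2-TZVP//B3LYP-D3(BJ)/def2-SVP in the gas phase, in electronic energy, between the separate, relaxed molecules of the two sides. The following line has a -78.0 kcal/mol reaction energy at M06-2X/6-311+G(d,p)//B3LYP-D3(BJ)/def2-SVP in the gas phase, in electronic energy, between the separate, relaxed molecules of the two sides. Its neighbour has a -75.3 kcal/mol reaction energy at M06-2X/def2-TZVP//B3LYP-D3(BJ)/def2-SVP in the gas phase, in electronic energy, between the separate, relaxed molecules of the two sides. The column closes with a -79.3 kcal/mol reaction energy at ωB97M-V/def2-TZVP//B3LYP-D3(BJ)/def2-SVP in the gas phase, in electronic energy, between the separate, relaxed molecules of the two sides.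

Back to the barriers, and now we set each one against the level of the geometry. Taking the top line, from B3LYP-D3(BJ)/def2-SVP to B3LYP-D3(BJ)/def2-TZVP//B3LYP-D3(BJ)/def2-SVP the barrier, counted from the separated molecules, rises by 2.5 kcal/mol; both barriers are in electronic energy in the gas phase. On the next line, from B3LYP-D3(BJ)/def2-SVP to PBE0-D3(BJ)/def2-TZVP//B3LYP-D3(BJ)/def2-SVP the barrier, counted from the separated molecules, rises by 1.1 kcal/mol; both barriers are in electronic energy in the gas phase. For the first of the paired lines, from B3LYP-D3(BJ)/def2-SVP to M06-2X/6-311+G(d,p)//B3LYP-D3(BJ)/def2-SVP the barrier, counted from the separated molecules, rises by 2.3 kcal/mol; both barriers are in electronic energy in the gas phase. For the second, from B3LYP-D3(BJ)/def2-SVP to M06-2X/def2-TZVP//B3LYP-D3(BJ)/def2-SVP the barrier, counted from the separated molecules, rises by 3.7 kcal/mol; both barriers are in electronic energy in the gas phase. At the foot of the board, from B3LYP-D3(BJ)/def2-SVP to ωB97M-V/def2-TZVP//B3LYP-D3(BJ)/def2-SVP the barrier, counted from the separated molecules, rises by 3.3 kcal/mol; both barriers are in electronic energy in the gas phase.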